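What barrier and what transition state does the step `C=[C:5](C)/[CH:3]=[C:8](\C)N.[NH3:9]>>C=[C:5](C)[C:8](C)(N)[CH2:3][NH2:9]` have?

The forecaster saw only the structures, the bonds that change, the level and the medium. No number of the calculation reached it. Partner A is `C=[C:5](C)/[CH:3]=[C:8](\C)N`, which bears C3, C5 and C8, and partner B is `[NH3:9]`, which bears H9 and N9. In partner A, C3 is double-bonded to C8 and single-bonded to C5. C8 also bears a methyl group and an amino group, and C5 bears a methyl group and a methylene end. Three bonds form: C8-C5, C3-H9 and C3-N9. Two break: C3-C5 and N9-H9. C8-C3 drops to a single bond. In the product C5 is bonded to C8, and C3 carries the former H9 and N9.

The forecaster pictured one motion in which C5 would shift from C3 to C8 and N9-H9 would add across C3. The forecaster judged that a migrating carbon, a proton in flight and an approaching nitrogen would all have to be managed at one saddle point. The forecaster thought partner B a weak nucleophile and a poor acid. It reasoned that breaking N9-H9 while forming two bonds to C3 would be costly. The forecaster argued that the product would have given up the conjugation of the reactant. It inferred its barrier from that lost conjugation and from the amount of bonding rearranged in one motion. The transition state should lie late, with C8-C5 substantially formed. C3-H9 should still be stretched at the saddle point, since the proton was expected to move late. The forecaster guessed a length for each of these two bonds.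

The optimised saddle point has a C8-C5 distance of 1.55 Å at the transition state, next to a C8-C5 distance of 1.53 Å at the product end of the path. The blind forecast of 2.15 Å for C8-C5 at the transition state came out 0.60 Å too long. The bond from C3 to the migrating hydrogen shows a C3-H9 distance of 1.43 Å, beside a C3-H9 distance of 1.10 Å at the product end of the path. The blind forecast of 1.35 Å for C3-H9 at the transition state came out 0.08 Å too short, which counts as a hit. The breaking bond at C3 has a C3-C5 distance of 1.46 Å at the reactant end of the path and a C3-C5 distance of 2.28 Å at the transition state. The bond from nitrogen to hydrogen has an N9-H9 distance of 1.02 Å at the reactant end of the path and an N9-H9 distance of 1.11 Å at the transition state. The new bond to nitrogen shows a C3-N9 distance of 2.12 Å, against a C3-N9 distance of 1.45 Å at the product end of the path.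

The bonding itself comes next: charges are IAO charges and bond orders are Wiberg bond orders in the IAO basis, at B3LYP-D3(BJ)/def2-SVP. On the carbon skeleton, C8-C5 stands at 94% of its change in bond order at the transition state, and C3-C5 stands at 93% of its change in bond order. At the transition state, C8-C5 and C3-C5 are about equally far along. Around the transferring hydrogen, C3-H9 stands at 34% of its change in bond order at the transition state, and N9-H9 stands at 37% of its change in bond order. For the bond to nitrogen, C3-N9 stands at 56% of its change in bond order. The several forming and breaking bonds have made 63% of their change in bond order on average. The blind forecast that the transition state would be late holds: the saddle point is late.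

Charge passes between the molecules on the way up: partner B has given up 0.16 e of charge at the transition state, and partner A has taken up 0.16 e of charge at the transition state. The attacking nitrogen carries -0.71 e on N9 at the reactant end of the path and -0.61 e on N9 at the transition state. The carbon it attacks carries -0.23 e on C3 at the reactant end of the path and -0.32 e on C3 at the transition state.

What remains is the height of the saddle point. Here energies are given in electronic energy at M06-2X/def2-TZVP//B3LYP-D3(BJ)/def2-SVP in the gas phase, unless something else is named, and a barrier is counted from the separated molecules. Split by partner, the 89.4 kcal/mol of electronic energy to distort partner A, the 8.1 kcal/mol of electronic energy to distort partner B and the electronic interaction energy of -19.2 kcal/mol between them add up to the barrier of 78.3 kcal/mol in electronic energy above the separated molecules at B3LYP-D3(BJ)/def2-SVP in the gas phase. The two shapes compare directly: the electronic distortion energy of partner A at B3LYP-D3(BJ)/def2-SVP in the gas phase, 89.4 kcal/mol, is larger than that of partner B, 8.1 kcal/mol. For the height itself, with the saddle point and the minima on both sides kept as optimised at B3LYP-D3(BJ)/def2-SVP, the barrier in electronic energy above the separated molecules in the gas phase comes to 78.3 kcal/mol at B3LYP-D3(BJ)/def2-SVP, 79.1 kcal/mol at ωB97M-V/def2-TZVP and 81.8 kcal/mol at M06-2X/def2-TZVP. The blind forecast of 58.0 kcal/mol for the barrier in electronic energy above the separated molecules at M06-2X/def2-TZVP//B3LYP-D3(BJ)/def2-SVP in the gas phase came out 23.8 kcal/mol too low.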